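Notes on this step, drawn as `O=C(C(F)(F)F)[C:4](C(=O)C(F)(F)F)=[S+:9][O-:2].CS[CH:5]=[CH2:7]>>CS[C@@H:5]1[C:4](C(=O)C(F)(F)F)(C(=O)C(F)(F)F)[S:9][O:2][CH2:7]1`. C4 carries two carbonyl groups, each capped by a trifluoromethyl group, and it is double-bonded to S9, which also holds O2. On the other molecule, C5 carries the methylthio group and C7 is the methylene end. As drawn, from left to right, this step is a 1,3-dipolar cycloaddition of a sulfine (a thiocarbonyl oxide) to an alkene. Partner A is `O=C([C:4](=[S+:9][O-:2])C(=O)C(F)(F)F)C(F)(F)F`, which bears O2, C4 and S9, and partner B is `[CH2:7]=[CH:5]SC`, which bears C5 and C7.

From the drawing: two bonds form, C4-C5 and O2-C7. C4-S9 drops to a single bond, and C5-C7 drops to a single bond. S9-O2 is drawn single on both sides. The product ring has five atoms, running C4, S9, O2, C7, C5.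

Open points to work through. Do the new bonds appear in one stage or in two? Which of them has come further at the saddle point, and where does that point lie between the two ends? How does charge shift at the atoms of the new carbon-oxygen link? What does it cost to bend each partner, and how high is the climb?

On the path itself, along the path the bonds change in one stage. By bond order is meant the Wiberg bond order in the IAO basis, by charge the IAO charge, at B3LYP-D3(BJ)/def2-SVP. This transition state is endo, and the reacting atoms form a ring of five atoms there. The optimised structure has lengths of 2.85 Å for C4-C5 and 1.78 Å for O2-C7 at the transition state. How far has each new bond come? C4-C5 has made 10% of its change in bond order, and O2-C7 has made 56% of its change in bond order. Along the path O2-C7 changes before C4-C5. The bonds already in place show a C4-S9 bond order of 1.13 at the transition state, a C5-C7 bond order of 1.34 and an S9-O2 bond order of 1.09. Now the position of the saddle point: the two forming bonds have made 33% of their change in bond order on average, and the saddle point is early.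

What moves in the saddle-point motion? The calculation has a single imaginary frequency of 434i cm-1, and O2-C7 makes up 97% of the stretching of the two forming bonds in the imaginary mode.

Next, the charges at the two ends of the new carbon-oxygen link. O2 carries -0.70 e on O2 at the reactant end of the path, then -0.58 e on O2 at the transition state. C7 carries -0.25 e on C7 at the reactant end of the path, then -0.14 e on C7 at the transition state.

Now the energies. Energies are given in electronic energy with zero-point energy at ωB97M-V/def2-TZVP//B3LYP-D3(BJ)/def2-SVP in the gas phase and a barrier is counted from the separated molecules, unless something else is named. Bending comes at a price for each molecule. Partner A needs 14.0 kcal/mol of electronic energy to distort partner A into its transition-state shape at B3LYP-D3(BJ)/def2-SVP in the gas phase. Partner B needs 12.7 kcal/mol of electronic energy to distort partner B into its transition-state shape at B3LYP-D3(BJ)/def2-SVP in the gas phase. Against that cost stands an electronic interaction energy of -35.6 kcal/mol between the two distorted partners at the transition state at B3LYP-D3(BJ)/def2-SVP in the gas phase.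

How high is the climb in the end? The calculation puts it at a barrier of 10.5 kcal/mol above the separated molecules, in electronic energy with zero-point energy at ωB97M-V/def2-TZVP//B3LYP-D3(BJ)/def2-SVP in the gas phase. And where does the step end? At the far side of the path comes a reaction energy that comes to -37.5 kcal/mol between the separate, relaxed molecules of the two sides, in electronic energy with zero-point energy at ωB97M-V/def2-TZVP//B3LYP-D3(BJ)/def2-SVP in the gas phase.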